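`Br[C:8]([CH:4]=[CH2:3])=[CH2:7].C[CH:1]=[O:6]`

Bromine sits on C8, an inner carbon of the diene `Br[C:8]([CH:4]=[CH2:3])=[CH2:7]`, and a methyl group sits on C1, the carbonyl carbon of acetaldehyde `C[CH:1]=[O:6]`. The two ends of the diene, C7 and C3, are plain methylene carbons. C7 is bonded to the bromine-bearing C8, so the bromine stands right next to that end. C3 is bonded to C4, which carries one hydrogen and no other group. Besides its methyl group and its oxygen, C1 carries one hydrogen. O6 carries nothing but its bond to C1.

The aldehyde adds across the ends of the diene in one step. C7-C1 forms, joining the end beside the bromine to the carbonyl carbon. C3-O6 forms, joining the other end to the carbonyl oxygen. Inside the diene, C8-C4 rises to a double bond. C7-C8 drops to a single bond. C4-C3 drops to a single bond. In the aldehyde, C1-O6 drops to a single bond. No atom leaves either molecule, and everything in the two starting materials ends up in one product.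

That product is `C[C@H:1]1[CH2:7][C:8](Br)=[CH:4][CH2:3][O:6]1`, a six-membered ring holding one oxygen and one carbon-carbon double bond. Going round it, the atoms run C1, C7, C8, C4, C3, O6 and back to C1. The bromine stays on C8 and now sits on the ring double bond, with C4 as its partner there. The methyl group stays on C1, which is bonded to the ring oxygen and is drawn with a defined configuration. C7 is a ring methylene between the carbons bearing the methyl group and the bromine, and C3 is a ring methylene bonded to the oxygen.

For this reaction's class there is a card, counted over 54 reactions that we computed ourselves; as drawn, each is a hetero-Diels-Alder reaction of a diene with a heterodienophile, and each has a path that joins its two ends; all of them are computed here along the path that takes the exo approach, form pairings other than those of a cyclopentadiene, a furan, butadiene or a 1-substituted open-chain diene with an aliphatic aldehyde, and have 7 to 10 non-hydrogen atoms in all. At ωB97M-V/def2-TZVP//B3LYP-D3(BJ)/def2-SVP in the gas phase, all energies are electronic; a barrier counts from the separated molecules. Eight of ten barriers of the card lie between 19.9 kcal/mol and 29.4 kcal/mol; the median is 22.3 kcal/mol. Tried on its own members, each left out in turn, the median of the others misses the calculated barrier by 2.8 kcal/mol on the mean; 52% of these estimates lie within two kcal/mol. This reaction's own estimate, made without it, is 22.3 kcal/mol. Calculated, the barrier is 26.8 kcal/mol. That lies inside the span of the card's middle eight tenths. The estimate came out 4.5 kcal/mol too low, a miss larger than the card's mean error of 2.8 kcal/mol. At the saddle point, C7-C1 measures 1.74 Å to 2.08 Å in eight of ten of the card's reactions, 1.95 Å by the card's estimate and 2.08 Å in the calculation; C3-O6 measures 2.00 Å to 2.30 Å in eight of ten of the card's reactions, 2.19 Å by the card's estimate and 2.02 Å in the calculation. The saddle point is central, judged by how far the bond changes have come.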